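Bonds to make and break in `C[c:6]1[cH:1][cH:9]c(=O)o[cH:5]1.CC(C)(C)[C:3]#[CH:8]>>CC(C)(C)[C:3]1=[CH:8][C@@H:9]2C(=O)O[C@H:5]1[C:6](C)=[CH:1]2`: C9-C8 and C5-C3 are the two to make, and what gets broken is double- and triple-bond character in C9-C1, C6-C5 and C8-C3. As drawn, from left to right, this step is a Diels-Alder reaction of a 2-pyrone with an alkyne.

The pyrone `C[c:6]1[cH:1][cH:9]c(=O)o[cH:5]1` is a six-membered ring: C5, C6, C1, C9, then the carbonyl carbon, then the ring oxygen, which closes back onto C5. The reacting ends of this ring are C9 and C5. C9 bears one hydrogen and is bonded to the carbonyl carbon. C5 bears one hydrogen and is bonded to the ring oxygen. Between them stand C1, with one hydrogen, and C6, with the methyl group. The alkyne `[CH:8]#[C:3]C(C)(C)C` has a terminal carbon, C8, bearing its hydrogen, and an internal carbon, C3, bearing the tert-butyl group. So the labels fix the pairing: C8, the carbon with the hydrogen, joins C9 beside the carbonyl carbon, and C3, the carbon with the tert-butyl group, joins C5 beside the ring oxygen.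

Written with alternating double bonds, the pyrone has C9-C1 and C6-C5 as its double bonds. Each of these drops to a single bond. C1-C6 rises to a double bond, and C8-C3 goes from a triple to a double bond.

The product `C[C:6]1=[CH:1][C@@H:9]2[CH:8]=[C:3](C(C)(C)C)[C@H:5]1OC2=O` has a new six-membered all-carbon ring, C9, C8, C3, C5, C6, C1, and the ester group of the pyrone now spans C9 and C5 as a bridge. C9 now carries C8, C1, the carbonyl carbon and its hydrogen; C5 carries C3, C6, the ring oxygen and its hydrogen.

Counted from the separated molecules: electronic energies, gas phase, geometries from B3LYP-D3(BJ)/def2-SVP throughout. Between B3LYP-D3(BJ)/def2-SVP and B3LYP-D3(BJ)/def2-TZVP this step's barrier moves by +3.4 kcal/mol: from 19.7 kcal/mol to 23.1 kcal/mol. In its class, 30 steps computed alike, the same change comes to +3.6 kcal/mol in the median and to between +3.1 kcal/mol and +4.8 kcal/mol in eight of ten: this step lies inside that span. Add the class's median to a barrier at B3LYP-D3(BJ)/def2-SVP: in eight of ten or more of these steps the sum lay within 1.2 kcal/mol of the barrier at B3LYP-D3(BJ)/def2-TZVP; on a next step of the class allow for as much. On this step itself 19.7 kcal/mol with the median added gives 23.3 kcal/mol, 0.2 kcal/mol from the 23.1 kcal/mol at B3LYP-D3(BJ)/def2-TZVP: within that allowance; without the median added the miss is 3.4 kcal/mol; this step is itself among the 30 steps counted.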